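`C[C:4]1([OH:1])C(O)C[CH:8]1N`

Read the drawing from the reacting atoms outward. The molecule is a four-membered carbon ring, and C4 and C8 are neighbours in it. C4 carries a methyl group and a hydroxyl group, whose oxygen is O1 and whose hydrogen is H1, and it bears no hydrogen of its own. C8 carries an amino group and one hydrogen. The other two ring carbons complete the ring: the one bonded to C4 bears a second hydroxyl group and one hydrogen, and the one bonded to C8 is a methylene group. The reaction as drawn is `C[C:4]1([OH:1])C(O)C[CH:8]1N>>C[C:4](C(O)C[CH2:8]N)=[O:1]`. A class means here the same pattern of bonds that form, break or change their order, between the same elements; its members are steps of two public data sets, computed anew.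

The reacting atoms here are C4, C8, O1 and H1: two carbons, one oxygen and one hydrogen. The amino nitrogen, the methyl group, the second hydroxyl group and the ring methylene group carry none of the changing bonds. Two bonds break in this step. C8-C4 breaks, which opens the four-membered carbon ring, and O1-H1 breaks, which takes the hydrogen off the hydroxyl oxygen on C4. One bond forms: C8-H1, a new carbon-hydrogen bond at the carbon with the amino group. C4-O1 rises to a double bond. H1 starts on O1 and ends on C8, two atoms that are linked through C4 in the reactant. At the saddle point the reacting atoms form a ring of four atoms: O1, H1, C8 and C4. The product is an open chain: C4 is now a ketone carbon bearing the methyl group and the carbon with the second hydroxyl group, and C8 is a chain end with two hydrogens and the amino group.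

Barriers from the minimum at the reactant end of the path, in electronic energy, in the gas phase, on geometries optimised at B3LYP-D3(BJ)/def2-SVP. +0.2 kcal/mol: by so much this step's barrier moves from B3LYP/def2-SVP, 70.8 kcal/mol, to B3LYP-D3(BJ)/def2-SVP, 71.0 kcal/mol. Over 194 steps of the class, computed alike, that change has a median of 0.0 kcal/mol; its middle eight tenths run from -0.4 kcal/mol to +0.4 kcal/mol: this step lies inside that span. A small median move, 0.0 kcal/mol: what counts on a next step of this class computed alike is the allowance, 0.4 kcal/mol around the barrier at B3LYP/def2-SVP with the median added: it held in eight of ten or more of these steps. For this step too the sum came within the allowance: 70.8 kcal/mol, 0.2 kcal/mol from its barrier at B3LYP-D3(BJ)/def2-SVP; with nothing added the two barriers lie 0.2 kcal/mol apart; this step is one of the 194 steps counted.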